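At the reactant end of the path stands the open chain `C/[CH:9]=[CH:4]/[CH:7]=[CH:8]\[C:6](=[C:5]=O)C=O`. Its backbone runs from C9, which carries a methyl group, through C4, C7 and C8 to C6. C6 carries a formyl group and is doubly bonded to C5, the central carbon of the ketene unit, and C5 is doubly bonded to an oxygen. C9 and C4 share a double bond, and so do C7 and C8, with a single bond between C4 and C7 and another between C8 and C6. The two ends of this stretch of carbon are C5 and C9, so a bond between them closes a ring. With labels on the reacting atoms, the step is drawn as `C/[CH:9]=[CH:4]/[CH:7]=[CH:8]\[C:6](C=O)=[C:5]=O>>C[C@@H:9]1[CH:4]=[CH:7][CH:8]=[C:6](C=O)[C:5]1=O`. The product `C[C@@H]1C=CC=C(C=O)C1=O` is a six-membered ring with a ketone carbonyl, the formyl group on one neighbouring ring carbon and the methyl group on the other.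

The step drawn here, read from left to right, is a six-electron ring closure of a dienylketene to a cyclohexa-2,4-dienone. C5-C9 is the bond that forms. C5-C6 drops to a single bond, C8-C7 drops to a single bond and C4-C9 drops to a single bond. C6-C8 rises to a double bond and C7-C4 rises to a double bond.

For the energies that follow, unless something else is named, an energy here is an electronic energy at B3LYP-D3(BJ)/def2-SVP in the gas phase, and a barrier is counted from the minimum at the reactant end of the path. Bond orders are Wiberg bond orders in the IAO basis. In the calculation, the path runs in one stage. The bond to watch along the way is C5-C9. 26% into the stretch of the path in which the bonds change, the electronic energy at B3LYP-D3(BJ)/def2-SVP in the gas phase stands at 4.4 kcal/mol above the minimum at the reactant end of the path; C5-C9 is 2.37 Å long (bond order 0.14).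

Where does the transition state lie? The transition state comes at 47% of the stretch of the path in which the bonds change. How high does it stand? The calculation finds a barrier of 6.1 kcal/mol in electronic energy above the minimum at the reactant end of the path at B3LYP-D3(BJ)/def2-SVP in the gas phase. Beside it stands a barrier of 10.5 kcal/mol in electronic energy above the minimum at the reactant end of the path at ωB97M-V/def2-TZVP//B3LYP-D3(BJ)/def2-SVP in the gas phase. How far has the bond change come at the transition state? Judged by how far the bond change has come at the transition state, 31% (under 40% early, over 60% late), the transition state is early; the per cent of the stretch says where it lies on the way, which is another measure.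

At what share of the stretch does C5-C9 reach the midpoint of its change? C5-C9 reaches half of its change at 59% of the stretch of the path in which the bonds change. The atoms to look at once more are C5 and C9. 99% into the stretch of the path in which the bonds change, the electronic energy at B3LYP-D3(BJ)/def2-SVP in the gas phase stands at 13.3 kcal/mol below the minimum at the reactant end of the path; C5-C9 is 1.62 Å long (bond order 0.90). The point at 99% of that stretch is not the path's end: its energy stands 7.2 kcal/mol above the minimum at the product end of the path. The calculation gives a -20.5 kcal/mol reaction energy in electronic energy between the minima at the two ends of the path at B3LYP-D3(BJ)/def2-SVP in the gas phase.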